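`O=C1C[O:8]/[C:7]1=[N:2]\[H].[CH2:10]=[CH2:1]>>O=C(C[O:8][CH2:1][CH3:10])[C:7]#[N:2]` is the first reaction, and `C/[CH:6]=[CH:12]\O.[H]/N=[CH:11]\[NH:3]O>>[H]/N=[CH:11]\[C@H:6](C)[C@H:12](O)[NH:3]O` is the second. Between the opening of a four-membered ring by ethylene and the insertion of an enol's double bond into an amidine, which reaction has the higher barrier in electronic energy, which in free energy, and is it the same one?

Start with the ring molecule on the left of the first drawing, `O=C1C[O:8]/[C:7]1=[N:2]\[H]`. Its ring has four atoms: the oxygen O8, the carbon C7, a ketone carbon and a methylene carbon. Going round, O8 is bonded to C7, C7 to the ketone carbon, the ketone carbon to the methylene carbon, and the methylene carbon back to O8. C7 holds three neighbours: O8, the ketone carbon, and N2, which stands outside the ring and is joined to C7 by a double bond. N2 bears one hydrogen, H2. The ketone oxygen and the two hydrogens of the methylene group carry no label. Counted off the drawing, the ring molecule has three bonds to hydrogen.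

Its partner is ethylene, `[CH2:10]=[CH2:1]`: two carbons, C1 and C10, joined by a double bond, with two hydrogens on each and no other group. That adds four bonds to hydrogen.

Across the first reaction two bonds form and two break, and two others change their order. C1-O8 forms: the ring oxygen goes over to one carbon of ethylene. C10-H2 forms: the hydrogen from N2 goes to the other carbon. O8-C7 breaks, and the ring is open. N2-H2 breaks, and N2 ends with no hydrogen on it. C1-C10 drops to a single bond. C7-N2 rises to a triple bond. The reacting atoms form a ring of six atoms at the transition state: H2, N2, C7, O8, C1 and C10, in that sequence round the ring.

The product, `O=C(C[O:8][CH2:1][CH3:10])[C:7]#[N:2]`, is an open chain. O8 now carries an ethyl group built from C1 and C10, with C10 as its methyl carbon, holding the former H2. On its other side O8 stays bonded to the old methylene carbon, and that carbon stays bonded to the ketone carbon. The ketone carbon still holds C7, and C7 with N2 now makes a cyano group. So an ethoxy group and a cyano group stand in the product, and neither was there at the start. Gone are the ring, the double bond of ethylene and the bond from nitrogen to hydrogen. The ketone group itself passes through as drawn.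

The second reaction starts from an enol, `C/[CH:6]=[CH:12]\O`. It is a chain of three carbons: a methyl group, then C6, then C12, with a double bond from C6 to C12. C12 bears the hydroxyl group, and C6 and C12 each bear one hydrogen. The methyl hydrogens, those two and the hydroxyl hydrogen make six bonds to hydrogen.

Its partner is an amidine, `[H]/N=[CH:11]\[NH:3]O`. C11 holds one hydrogen, a double bond to an unlabelled nitrogen that bears a hydrogen, and a single bond to N3. N3 holds a hydrogen and a hydroxyl group. That makes four bonds to hydrogen.

Across the second reaction two bonds form and one breaks, and a fourth changes its order. C6-C11 forms, joining the two molecules through carbon. C12-N3 forms, joining them a second time. N3-C11 breaks, and the amidine comes apart between those two atoms. C12-C6 drops to a single bond. The reacting atoms form a ring of four atoms at the transition state: C6, C11, N3 and C12, in that sequence round the ring. The two carbons of the enol thus end up between C11 and N3. Every hydrogen stays on the atom that holds it in the drawing.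

The product, `[H]/N=[CH:11]\[C@H:6](C)[C@H:12](O)[NH:3]O`, is again an open chain. C6 now holds the methyl group, a hydrogen, C11 and C12. C12 holds the hydroxyl group, a hydrogen, N3 and C6. Each of the two is a stereocentre with a configuration drawn, where the enol had two carbons of a double bond. The imine group on C11 and the hydroxyl group on N3 pass through as drawn.

Side by side, the drawings share a plan. Two molecules go in and one comes out, each side has eight atoms other than hydrogen, and in each reaction a carbon-carbon double bond ends as a single bond with a new bond at each of its two carbons. They part as well. The first reaction opens a ring, and the second has no ring in any molecule drawn. The first reaction breaks two bonds, the second one. The first reaction ends with a new triple bond, the second with two stereocentres. One hydrogen changes partner in the first reaction, and none does in the second. Much else in the two drawings differs too.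

Side by side, one or more of the bonds that form or break in the first reaction end at a hydrogen atom, in the second reaction none does; both start from two molecules and end as one; the two are paired because their electronic barriers lie within 5.0 kcal/mol, their heavy atoms within three, they share no molecule and are not of one class.

The level is ωB97M-V/def2-TZVP on geometries from B3LYP-D3(BJ)/def2-SVP in the gas phase throughout; each barrier is counted from the separated molecules. Temperature 298.15 K; zero-point and thermal terms from a frequency calculation at B3LYP-D3(BJ)/def2-SVP.

From electronic energy to free energy, the first reaction's barrier in kcal/mol reads 56.4 (electronic energy), 53.9 (zero-point energy added), 53.4 (enthalpy), 64.4 (free energy, harmonic, 1 atm), 62.8 (free energy, low modes after Grimme, 1 M).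

From electronic energy to free energy, the second reaction's barrier in kcal/mol reads 54.8 (electronic energy), 55.5 (zero-point energy added), 54.7 (enthalpy), 68.2 (free energy, harmonic, 1 atm), 66.5 (free energy, low modes after Grimme, 1 M).

Moving the standard state from 1 atm to 1 M lowers both free-energy barriers by 1.9 kcal/mol at 298.15 K (RT ln 24.46): in each reaction two molecules become one saddle point. The low modes' treatment after Grimme moves the first reaction's barrier by about +0.2 and the second's by about +0.2 kcal/mol in the last step, apart from the standard state.

In electronic energy the first reaction's barrier is the higher by 1.6 kcal/mol; in free energy (low modes after Grimme, 1 M) the second reaction's is, by 3.7 kcal/mol: the order has turned round. Zero-point energy gives -3.2, the step to enthalpy +0.3, the step to free energy -2.5 and the last step +0.1 kcal/mol to the first reaction's barrier less the second's: in sum -5.3 kcal/mol, from +1.6 kcal/mol in electronic energy to -3.7 kcal/mol in free energy (low modes after Grimme, 1 M); a plus raises the first reaction's barrier against the second's. The largest of the four parts is that of zero-point energy; among pairs of this kind (a hydrogen at the changing bonds in one reaction alone; both from two molecules to one) drawn as this one is, computed alike, in which one step leads at all, it is that step in 57 of every 100. Zero-point energy shifts the first reaction's barrier by -2.5 and the second reaction's by +0.7 kcal/mol; 3.2 kcal/mol lies between the two steps, and the lower one is the first reaction's.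

N2-H2 joins H2 to the nitrogen outside the ring, the atom at the other end of the double bond from C7. Above 2,500 cm-1 the first reaction has seven modes in the two separate molecules and six at the saddle point, the second ten and ten; in both the first count equals the number of bonds to hydrogen atoms; in the first reaction one bond to hydrogen breaks, N2-H2, and one such mode is missing at the saddle point; in the second reaction none breaks and none is missing.

Counted over the bonds to hydrogen and everything else in the two reactions as drawn, of the two zero-point steps the modes above 2,500 cm-1 give -5.2 in the first reaction and -0.5 kcal/mol in the second, 4.7 kcal/mol apart, the lower in the first reaction; all other modes together give +2.7 in the first and +1.2 kcal/mol in the second.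

For the ring molecule with ethylene, set beside the enol with the amidine, as in 67 of 100 pairs of this kind, the reaction with a hydrogen among the atoms whose bonds form or break has the lower zero-point step; this share is counted over all pairs of the kind, and asks only which zero-point step is the lower. The modes above 2,500 cm-1 are the stretches of the bonds to hydrogen; in the first reaction the hydrogen whose bond breaks has no such stretch at the saddle point, and that stretch's zero-point energy comes off the barrier; all other modes together take back 1.5 kcal/mol of the 4.7 kcal/mol that the modes above 2,500 cm-1 put between the two zero-point steps.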